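`n1[c:7]([n:2]([c:3]2[cH:8]nncc12)-[c:6]1[cH:10]cc(c[c:1]1[C:5](=O)c1c(cccc1)Cl)Cl)[CH3:9]`

This molecule holds four rings in three units. A chlorine-bearing benzene ring connects through the ketone carbon C5 to a central benzene ring at C1, and that central ring carries a chlorine of its own. At C6, the central ring is bonded to N2 of an imidazole, and the imidazole is fused to a six-membered ring with two adjacent nitrogens. Drawn out, it reads `n1[c:7]([n:2]([c:3]2[cH:8]nncc12)-[c:6]1[cH:10]cc(c[c:1]1[C:5](=O)c1c(cccc1)Cl)Cl)[CH3:9]`.

The bond that turns is N2-C6, the single link between the central ring and the imidazole. The motion is the passage of two joined aromatic rings through a common plane. Of the four atoms beside the axis, C1 bears an acyl carbon, C10 bears a hydrogen, C7 bears a methyl group and C3 belongs to a fused ring. The source of both energies and geometries is OrbMol v2, a neural network potential. Going through the plane brings C7 past C10 and C3 past C1. Only this passage was computed, not the one that brings C7 past C1.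

The forecaster saw three groups pressing on this axis: the methyl on C7 and the fused edge carrying H8 on the azole side, and the benzoyl on C1 on the benzene side, with only the small H10 on C10 offering relief. The forecaster placed the two rings nearly perpendicular at the start, judged the link between them too weakly conjugated to resist that, and let the benzoyl lean over the electron-poor fused rings to pull the twist a little short of a full right angle. In the flat form, the forecaster rated the methyl passing H10 as a moderate clash and H8 pressing against C5 as the more serious contact. The forecaster counted on the outward splay of the five-membered ring, a turning carbonyl, opening angles at C6 and C1, buckling ring planes and a slightly stretched N2-C6 bond to ease these contacts. Even so, two simultaneous contacts, one involving a bulky carbon group, seemed certain to cost substantially, and any help to H8 from the carbonyl oxygen looked minor. This route at least spared the molecule the much worse passage of the methyl past the benzoyl, and the forecaster settled on a substantial barrier with an axis that interconverted slowly.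

Here is what the calculation found. Barriers start from the first minimum, in gas-phase electronic energy, unless said otherwise. The passage has a barrier of 23.3 kcal/mol in electronic energy. The barrier belongs to a single initial conformer. The guess for the barrier in electronic energy, 23.0 kcal/mol, turned out 0.3 kcal/mol too low. The potential imitates ωB97M-V with def2-TZVPD. The same passage also carries 25.3 kcal/mol as the free energy of activation at 298 K (low modes treated after Grimme). The end lies at 0.9 kcal/mol in electronic energy against the start, which counts as level. The free energy of the step at 298 K comes to 0.9 kcal/mol.

Now for the shape along the path. The twist of one ring against the other moves from about 85° through 12° in the transition state to about 70°. On the twist at the start the forecaster named 80°, which is about 5° too narrow. The torsion C7-N2-C6-C1 measures 170° at the saddle. At the saddle point, where C7 meets C10, H9···H10 is down to 1.91 Å. On the edge where C3 faces C1, the closest contact at the saddle point is H8···C5 at 2.18 Å. The angle N2-C6-C1 is 121° in the form it leaves, 125° at the transition state and 122° in the form it reaches. At the saddle point N2-C6 reads 1.43 Å; it is 1.42 Å in the form it leaves and 1.42 Å in the form it reaches.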